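Notes to self, starting with what sits where. In `CCC=[C:3]=[O:1]` an ethyl group sits on the carbon next to C3, and that carbon also carries one hydrogen. In `CC(C)(C)[CH:9]=[C:2]=O` a tert-butyl group and one hydrogen sit directly on C9. C3 and C2, the middle carbons of the two ketenes, carry no hydrogen and no alkyl group; each has only its two double bonds. So the ethyl group stands one atom away from a labelled atom, while the tert-butyl group stands on one.

The whole step as drawn: `CCC=[C:3]=[O:1].CC(C)(C)[CH:9]=[C:2]=O>>CC/C=[C:3]1\[O:1][C:2](=O)[C@H:9]1C(C)(C)C`.

The step drawn here, read from left to right, is a [2+2] cycloaddition of two ketenes to a 4-alkylidene beta-lactone (the diketene type).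

The two molecules use different parts of their ketene units. Ethylketene offers its middle carbon C3 and its oxygen O1. Tert-butylketene offers its alkyl-bearing carbon C9 and its middle carbon C2. Its oxygen carries no label and gains no new bond.

Two bonds form, and both run between the molecules: C9-C3 joins the alkyl-bearing carbon of one ketene to the middle carbon of the other, and C2-O1 joins the middle carbon of that same ketene to the oxygen of the partner. C9-C2 drops to a single bond. C3-O1 drops to a single bond. No bond breaks.

New in the product is a four-membered ring running C3, O1, C2, C9 and back to C3. C3 now bears an exocyclic double bond to the ethyl-bearing carbon, C2 bears a carbonyl oxygen, O1 is the ring oxygen, and C9 is a stereocentre with its hydrogen and tert-butyl group. The drawing fixes both the configuration at C9 and the geometry of the exocyclic double bond.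

B3LYP-D3(BJ)/def2-SVP, gas phase, for energies, geometries and harmonic frequencies alike; in this class two molecules meet at the saddle point, and both barriers count from the separated molecules.

Added here is the change in zero-point energy, the energy that a molecule's vibrations keep even at absolute zero.

This reaction's barrier: 17.8 kcal/mol in electronic energy, 19.2 kcal/mol with zero-point energy; the correction is +1.4 kcal/mol.

Four in five of 272 counted reactions of the class show a correction from +0.8 kcal/mol to +1.9 kcal/mol, median +1.3 kcal/mol.

Adding 1.3 kcal/mol to the electronic barrier of each of these reactions gave the one with zero-point energy to within 0.6 kcal/mol in at least four cases in five: the margin to keep.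

For this reaction the sum is 19.1 kcal/mol, the computed barrier 19.2 kcal/mol: a gap of 0.1 kcal/mol, inside the margin.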